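`CC(C)(C)[C:5]1=[CH:1][S:8][C@H:4]1C`

The bond that has to go is S8-C4 in `CC(C)(C)[C:5]1=[CH:1][S:8][C@H:4]1C>>CC(C)(C)/[C:5](=[CH:4]\C)[CH:1]=[S:8]`; it is the one bond drawn as breaking, and the drawing has none forming. The step drawn here, read from left to right, is a four-electron ring opening of a 2H-thiete. The reactant is a four-membered ring holding one sulfur atom. The rest of the change is a shift of the double bonds. In the drawn product, S8-C1 rises to a double bond, C5-C4 rises to a double bond, and C1-C5 drops to a single bond. The groups are easy to place: C4, the carbon that lets go of sulfur, carries a methyl group and a hydrogen; C5 carries the tert-butyl group; C1 carries a hydrogen.

Before I plan anything around this ring, I want some answers. How far has S8-C4 stretched at the saddle point? Have the double bonds started to shift by then, or does the ring open at its single bond alone? Which end of the breaking bond takes up electrons? How high is the climb, and where does the step end?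

The optimised structures show S8-C4 measuring 1.89 Å at the reactant end of the path and S8-C4 measuring 2.48 Å at the transition state. The bond orders are of Wiberg's kind, in the IAO basis and the charges are IAO charges, at B3LYP-D3(BJ)/def2-SVP. S8-C4 has covered 50% of the way to its product bond order at the transition state, and the saddle point is central. Around the ring, the transition state has S8-C1 with a bond order of 1.38 at the transition state, C5-C4 with a bond order of 1.28 and C1-C5 with a bond order of 1.54. Along the path the bonds change in one stage.

Now for the electrons at the two ends of the breaking bond. The sulfur end has a charge of 0.07 e on S8 at the reactant end of the path and a charge of -0.10 e on S8 at the transition state. The carbon end has a charge of -0.13 e on C4 at the reactant end of the path and a charge of -0.01 e on C4 at the transition state.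

Next comes the cost. Unless the sentence names something else, read every energy as enthalpy at ωB97X-D/def2-TZVP on geometries from B3LYP-D3(BJ)/def2-SVP in the gas phase and every barrier as measured from the reactant at its lowest located minimum. The calculation gives a barrier of 28.6 kcal/mol at ωB97X-D/def2-TZVP//B3LYP-D3(BJ)/def2-SVP in the gas phase, in enthalpy, above the reactant at its lowest located minimum.

For acetonitrile, the barrier, counted from the reactant at its lowest located minimum, falls by 1.7 kcal/mol on the way from the gas phase into the SMD (solvation model based on density) continuum model of acetonitrile, at B3LYP-D3(BJ)/def2-SVP, in electronic energy. For toluene, the barrier, counted from the reactant at its lowest located minimum, moves by 0.9 kcal/mol on the way from the gas phase into the SMD (solvation model based on density) continuum model of toluene, at B3LYP-D3(BJ)/def2-SVP, in electronic energy: the two values count as about the same.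

The step ends with a 6.7 kcal/mol reaction energy at ωB97X-D/def2-TZVP//B3LYP-D3(BJ)/def2-SVP in the gas phase, in enthalpy, between the reactant and the product, each at its lowest located minimum.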